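The forecaster could see the structures and the list of bonds that change, and it could see no number of the calculation. Its view of the step was this: `N1(c2ncc(N3Cc4cn(-c5ccc(cc5)Cl)nc4C3=O)cc2)C[C@H]([N:1](CCC[CH2:3][Br:2])C(C)(C)C)CC1>>c1cc(ccc1-n1cc2c(n1)C(=O)N(C2)c1ccc(nc1)N1CC[C@H](C1)[N+:1]1([CH2:3]CCC1)C(C)(C)C)Cl.[Br-:2]`. What happens here is a displacement of bromide by an amine of the same chain, which closes a ring.

What does the drawing alone show? N1 carries a tert-butyl group, a ring carbon and a chain of four carbons. C3 stands at the end of that chain and carries Br2. N1-C3 forms and C3-Br2 breaks. The product has a new five-membered ring with a positive charge on its nitrogen, and a bromide ion stands beside it.

How high should the barrier be? The forecaster reasoned that two neutral centres would become an ion pair. It expected that separation of charge to be paid for in the barrier, even with a good leaving group. It thought the tether would bend the attack angle below linear, at some small cost. It reasoned that a fourth bond at this nitrogen would bring repulsion from the groups around it. The exposed lone pair and the large framework should partly offset that cost.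

What should the saddle point look like? The forecaster expected a late and loose structure. It reasoned that the bromide would have to be pulled clear of C3 for the new bond to repay the separation of charge. The forecaster judged that the groups on N1 would resist close approach, so N1-C3 should stay somewhat open.

Now the calculation. The neural network potential OrbMol v2 produced both geometries and energies. Barriers start from the minimum on the reactant side, in gas-phase electronic energy, unless noted.

How high does the barrier lie? The computation finds a 29.6 kcal/mol barrier. The blind guess of 24.0 kcal/mol for the barrier turned out 5.6 kcal/mol too low. The step comes with a 7.6 kcal/mol reaction energy, between the path's two minima, where the products remain together as an ion pair. One initial conformer underlies the barrier.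

How far have the two bonds changed? Bond orders are Wiberg's, from GFN2-xTB. The saddle point carries an N1-C3 bond order of 0.33 in the transition state and a C3-Br2 bond order of 0.55. By these bond orders, it lies earlier than the late structure that the forecaster expected.

What of the breaking bond? The calculated geometry has C3-Br2 measuring 1.95 Å at the start of the path. Next comes a C3-Br2 distance of 2.49 Å at the saddle point. The guess of 2.55 Å for C3-Br2 ended up 0.06 Å too long.

And the new bond? The computed structure has N1-C3 at 1.52 Å at the path's end. Next to it stands an N1-C3 distance of 2.05 Å in the transition state. The forecast of 2.05 Å for N1-C3 was right to the printed digit. The potential approximates ωB97M-V with def2-TZVPD. The uphill reaction energy belongs to the gas phase. A polar solvent stabilises the ammonium and bromide ions, and there such a ring closure runs downhill.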